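On seeing `NC(C(=O)O)C(=O)C=O` beside `[H]/N=C/C(=O)C(O)C(=O)O`, the forecaster pictured a carboxyl group that would shift from one carbon to another while a proton crosses over in the same event. The labelled reaction is `O=C([CH:1]=[O:6])[CH:9]([C:7](=O)O)[NH2:8]>>[H]/[N:8]=[CH:9]/C(=O)[CH:1]([OH:6])[C:7](=O)O`. As drawn, C9-C7 breaks and C7-C1 forms, which carries the carboxyl carbon from the amine-bearing carbon to the aldehyde carbon. N8-H8 breaks and O6-H8 forms, which turns the aldehyde oxygen into a hydroxyl group. The amine ends as an imine.

What would push the group off C9? The forecaster reasoned that the nitrogen lone pair would expel the carboxyl carbon as a double bond to nitrogen begins to grow. It thought that the aldehyde carbon would capture the migrating carbon while its oxygen takes up the proton.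

How high would the barrier be? The forecaster argued that two costly changes of bonding would be packed into one transition state. It reasoned that a neutral molecule with no base at hand would get no help, so the climb was expected to lie in the range of neutral skeletal rearrangements. The forecaster thought the lone pair and the carbonyl group would steady the bridged arrangement, so the guessed value was set somewhat below that range.

What would the geometry look like? The forecaster pictured the migrating carbon roughly midway between its old and its new partner, and the breaking carbon-carbon bond was expected to be stretched well past a normal single bond. The N-H bond should be clearly stretched, in the forecaster's view, with the hydrogen still expected closer to nitrogen than to oxygen. It reasoned that the oxygen would become the stronger taker only once the new carbon-carbon bond had fed electron density into the carbonyl group.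

Where on the path would the saddle point lie? The forecaster judged the two sides to be roughly balanced in energy, so it expected a transition state near the middle.

Now the calculation, beginning with the geometry. The reacting atoms form a ring of six atoms at the saddle point. The carbon-carbon bond that has to go starts as C9-C7 measuring 1.53 Å at the reactant end of the path, and the optimised saddle point has C9-C7 measuring 2.62 Å at the transition state. On this distance, the forecast of 2.05 Å for C9-C7 is 0.57 Å shorter than the calculated value. The migrating carbon's new contact appears as C7-C1 measuring 2.15 Å.

The next question is the proton. The calculation finds N8-H8 measuring 1.02 Å at the reactant end of the path, and then N8-H8 measuring 1.07 Å at the transition state. The forecast of 1.30 Å for N8-H8 is 0.23 Å longer than the calculated value. On the oxygen side the computed structure shows O6-H8 measuring 1.58 Å.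

How far has each bond come? A word on terms: by bond order is meant the Wiberg bond order in the IAO basis, by charge the IAO charge, at B3LYP-D3(BJ)/def2-SVP. By that count C9-C7 stands at 91% of its change in bond order at the transition state, while C7-C1 stands at 31% of its change in bond order. For the two bonds to hydrogen, N8-H8 stands at 23% of its change in bond order and O6-H8 stands at 20% of its change in bond order. As for the sequence, along the path C9-C7 changes before C7-C1, and along the path N8-H8 and O6-H8 change together. Over the whole set, on average the four forming and breaking bonds stand at 41% of their change in bond order at the transition state. Concerning the place of the saddle point: the blind forecast that the transition state would be central holds: the saddle point is central.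

How high is the climb? For the energies, the level is ωB97M-V/def2-TZVP//B3LYP-D3(BJ)/def2-SVP in the gas phase and the energies are given in electronic energy, unless something else is named; a barrier is counted from the minimum at the reactant end of the path. The two ends of the path are separated by a reaction energy in electronic energy between the minima at the two ends of the path at ωB97M-V/def2-TZVP//B3LYP-D3(BJ)/def2-SVP in the gas phase that comes to 3.8 kcal/mol. The step has a barrier in electronic energy above the minimum at the reactant end of the path at ωB97M-V/def2-TZVP//B3LYP-D3(BJ)/def2-SVP in the gas phase that comes to 55.5 kcal/mol. Set against that number, the blind forecast of 48.0 kcal/mol for the barrier in electronic energy above the minimum at the reactant end of the path at ωB97M-V/def2-TZVP//B3LYP-D3(BJ)/def2-SVP in the gas phase lies 7.5 kcal/mol under the calculated value.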